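`N#Cc1cccc([N:6]=[N+:4]=[N-:3])c1.C[C:9]#[C:1]c1ccoc1`

Two bonds have to be made here, N6-C9 and N3-C1, and the drawing shows none that has to be broken: `N#Cc1cccc([N:6]=[N+:4]=[N-:3])c1.C[C:9]#[C:1]c1ccoc1>>C[c:9]1[n:6](-c2cccc(C#N)c2)[n:4][n:3][c:1]1-c1ccoc1`

As drawn, from left to right, this step is a 1,3-dipolar cycloaddition of an azide to an alkyne.

On the left stands the azide `N#Cc1cccc([N:6]=[N+:4]=[N-:3])c1`. Its chain of three nitrogens runs N6, N4, N3. N6 is bonded to a benzene ring, N4 in the middle bears the formal positive charge, and N3 at the end bears the formal negative charge. The same benzene ring carries a cyano group, meta to N6. The other molecule is the alkyne `C[C:9]#[C:1]c1ccoc1`. Its triple bond joins C9 and C1: C9 carries a methyl group, and C1 carries a furan ring, bonded through a ring carbon that is not next to the oxygen. These two groups make C9 and C1 distinct ends, and N6 and N3 are distinct ends as well. As drawn, N6 goes to C9 and N3 goes to C1.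

In the drawn product `C[c:9]1[c:1](-c2ccoc2)[n:3][n:4][n:6]1-c1cccc(C#N)c1`, N6, N4, N3, C1 and C9 make up a ring of five atoms. N6 keeps the benzene ring, C9 keeps the methyl group and C1 keeps the furan ring. N6-N4, N4-N3 and C9-C1 are drawn as multiple bonds on the left and stand as ring bonds on the right. The cyano group and the furan ring take no part in the bonds that change as drawn.

With the structures read, the path is what stays open. By bond order is meant the Wiberg bond order in the IAO basis, by charge the IAO charge. Energies are given in electronic energy at B3LYP-D3(BJ)/def2-SVP in the gas phase and a barrier is counted from the complex of the two partners, unless something else is named.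

Where on the path does the transition state lie? 29% of the stretch of the path in which the bonds change lies before the transition state.

How far have the two forming bonds come at that place? Early or late is judged here by the bond orders: on average the two forming bonds have come 22% of their way at the transition state (early under 40%, late over 60%), which makes it early; the place on the way, in per cent of the stretch, is a second measure. The atoms to look at are N6 and C9, and N3 and C1: once 29% of the stretch of the path in which the bonds change lies behind, the electronic energy at B3LYP-D3(BJ)/def2-SVP in the gas phase has come to 23.6 kcal/mol above the complex of the two partners; N6-C9 measures 2.30 Å (bond order 0.23), N3-C1 measures 2.12 Å (0.32).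

How high is that transition state? The calculation finds a barrier that comes to 23.6 kcal/mol in electronic energy above the complex of the two partners at B3LYP-D3(BJ)/def2-SVP in the gas phase. Beside it stands a barrier that comes to 27.8 kcal/mol in electronic energy above the complex of the two partners at ωB97M-V/def2-TZVP//B3LYP-D3(BJ)/def2-SVP in the gas phase.

The path runs in one stage.

What do N6-C9 and N3-C1 measure near the close of the stretch in which the bonds change? Once 97% of the stretch of the path in which the bonds change lies behind, the electronic energy at B3LYP-D3(BJ)/def2-SVP in the gas phase has come to 35.7 kcal/mol below the complex of the two partners; N6-C9 measures 1.49 Å (bond order 1.12), N3-C1 measures 1.40 Å (1.23).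

From the point at 97% of that stretch the energy has 24.4 kcal/mol yet to fall to the minimum at the product end of the path. For the step as drawn, the calculation gives a -60.1 kcal/mol reaction energy in electronic energy between the minima at the two ends of the path at B3LYP-D3(BJ)/def2-SVP in the gas phase.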